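In `C1O[C@@H](c2c(C1)cccc2)c1c(oc2ccccc2[c:4]1[O-:8])=O.C[CH2:6][Br:9]>>c1cc2[C@@H](c3c(=O)oc4c([c:4]3[O:8][CH2:6]C)cccc4)OCCc2cc1.[Br-:9]`, the substrate carries its formal negative charge on O8, which sits on the ring carbon C4. One neighbour of C4 belongs to a fused benzene ring; the other bears an oxygen-containing ring that is itself fused to a benzene ring, and it stands next to the ring carbonyl group. In the bromoethane, C6 is a methylene carbon bearing Br9 and a methyl group. Between the two sides of the drawing, O8-C6 forms and C6-Br9 breaks, and bromide appears as the second product. The drawing shows a halide displacement at carbon by an aryloxide.

How high is the barrier of this step? Which kind of energy does a quoted figure refer to, and from where is it counted? For all that follows, gas-phase electronic energy is meant, measured from the separate molecules, where nothing else is named. A neural network potential named OrbMol v2 supplied both energies and geometries.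

In the calculation this step has a 10.6 kcal/mol barrier in electronic energy above the separated molecules. What becomes of this figure in free energy? The treatment of low modes after Grimme places the entropy of each vibration between that of a harmonic oscillator and that of a free rotor, closer to the rotor the softer the vibration, while zero-point energy and enthalpy stay harmonic. With that treatment this step has a 23.7 kcal/mol barrier in free energy (298 K, 1 atm, low modes treated after Grimme) above the isolated molecules. The barrier measured from the separated molecules goes up by 13.1 kcal/mol when free energy takes the place of electronic energy. The barrier is that of one initial conformer.

For two partners, is the count taken from the isolated molecules or from the pair once it has come together? The second count gives a 21.3 kcal/mol barrier in electronic energy above the partners' complex. The electronic barrier is 10.7 kcal/mol higher from the complex of the two partners than from the isolated molecules. In free energy, the same saddle point stands at a 22.4 kcal/mol barrier in free energy above the two partners' complex. The potential imitates ωB97M-V with def2-TZVPD.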